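`C1[N:1]([OH:9])[CH2:5]1.[H]/[N:6]=[N:2]/N`

Let us draw the ring of six atoms in which the bonds change at the saddle point: N1, O9, H9, N6, N2, C5, and back to N1. The two partners are `C1[N:1]([OH:9])[CH2:5]1` and `[H]/[N:6]=[N:2]/N`, and what comes out is `N[N:2]([NH2:6])[CH2:5]C[N:1]=[O:9]`.

We read the changes off the drawings. In the three-membered ring, N1 carries the hydroxyl group and is joined to the methylene carbon C5. The bond C5-N1 breaks, so the small ring opens. C5 then finds the central nitrogen of the other partner, and C5-N2 forms. On the other side of our ring of reacting atoms, O9-H9 breaks and the hydrogen goes over to the terminal nitrogen, where N6-H9 forms. What is left behind on N1 and O9 is drawn as a nitroso group, so N1-O9 rises to a double bond. Between the two nitrogens, N2-N6 drops to a single bond. Four bonds made or broken, two that change order, all in the same step.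

Now the open questions. How high does this saddle point stand above the two molecules? And how does that number move when we keep our structures and change the level?

One convention before any energy goes on the board: barriers are counted from the separated molecules; unless something else is named they are given in electronic energy, in the gas phase, at B3LYP-D3(BJ)/def2-SVP.

For the height itself, the calculation tells us that with the saddle point and the minima on both sides kept as optimised at B3LYP-D3(BJ)/def2-SVP, the barrier in electronic energy above the separated molecules in the gas phase comes to 32.6 kcal/mol at B3LYP-D3(BJ)/def2-SVP, 51.4 kcal/mol at M06-2X/def2-TZVP and 49.3 kcal/mol at ωB97M-V/def2-TZVP.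

Next we write the shifts under the barriers, in the same order of levels. The calculation finds that, set against B3LYP-D3(BJ)/def2-SVP, M06-2X/def2-TZVP//B3LYP-D3(BJ)/def2-SVP raises the barrier, counted from the separated molecules, by 18.8 kcal/mol, both in electronic energy in the gas phase.

For the third level on our board we find that, set against B3LYP-D3(BJ)/def2-SVP, ωB97M-V/def2-TZVP//B3LYP-D3(BJ)/def2-SVP raises the barrier, counted from the separated molecules, by 16.7 kcal/mol, both in electronic energy in the gas phase.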